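In `COC[CH2:2][C:8](C)(C)[N+:6](=[O:5])[O-:3]>>COC[CH:2]=[C:8](C)C.[N:6](=[O:5])[OH:3]` the bond to be made is H2-O3, and the bonds to be broken are H2-C2 and C8-N6. The step drawn here, read from left to right, is a five-centre loss of nitrous acid from a nitroalkane. The reactant, `COC[CH2:2][C:8](C)(C)[N+:6](=[O:5])[O-:3]`, is an open-chain methyl ether that carries a nitro group. C2 is a methylene carbon; its four partners are H2, a second hydrogen, C8 and the methoxymethyl group. C8 carries no hydrogen: it is bonded to C2, to N6 and to two methyl groups. N6 is the nitrogen of the nitro group and bears a formal positive charge. It has a double bond to O5 and a single bond to O3, and O3 bears a formal negative charge. The product side consists of two neutral molecules. The first is the alkene `COC[CH:2]=[C:8](C)C`, a methyl ether in which two methyl groups stand on C8. The second is nitrous acid, `[N:6](=[O:5])[OH:3]`. H2 passes from C2 to O3, and O3 becomes the hydroxyl oxygen of the acid. The nitro nitrogen N6 leaves C8 with both of its oxygens. With H2 and N6 gone from its two carbons, C2-C8 rises to a double bond. Electronic energies in the gas phase are used throughout; the two levels differ in how the energy is computed, not in the structures: the geometries are those of B3LYP-D3(BJ)/def2-SVP; a reaction energy is the difference between the separate, relaxed molecules of the two sides. From B3LYP/def2-SVP to B3LYP-D3(BJ)/def2-SVP this step's reaction energy goes from 22.5 kcal/mol to 28.1 kcal/mol; the shift is +5.6 kcal/mol. Within the class, over 94 counted steps, the same change of level shifts the reaction energy by +5.4 kcal/mol in the median, by +4.0 kcal/mol to +7.0 kcal/mol in eight of ten; this step is among those counted and lies inside that span. For a further step of this class, the estimate of the reaction energy at B3LYP-D3(BJ)/def2-SVP is the value at B3LYP/def2-SVP plus 5.4 kcal/mol; 1.6 kcal/mol is the margin (how far that span reaches from its median); the margin tells how well the one level can stand in for the other in this class, not how accurate either is. This step by the rule: 22.5 kcal/mol plus 5.4 kcal/mol comes to 27.9 kcal/mol, where B3LYP-D3(BJ)/def2-SVP gives 28.1 kcal/mol; the two values lie 0.2 kcal/mol apart, inside the margin; if the 5.4 kcal/mol is left out, the gap comes to 5.6 kcal/mol.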